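`[CH2:7]=[S+:8][O-:5].C[C:3](C)=[CH:2]C(F)(F)F`

Two new bonds have to be made here, C7-C3 and O5-C2, and the drawing to read them from is `[CH2:7]=[S+:8][O-:5].C[C:3](C)=[CH:2]C(F)(F)F>>C[C:3]1(C)[CH2:7][S:8][O:5][C@H:2]1C(F)(F)F`. As drawn, from left to right, this step is a 1,3-dipolar cycloaddition of a sulfine (a thiocarbonyl oxide) to an alkene. On the left stands the sulfine `[CH2:7]=[S+:8][O-:5]`: a methylene end, C7, double-bonded to the sulfur S8, and S8 carries the oxygen O5. As drawn, S8 has a formal positive charge and O5 a formal negative one. Its partner is the alkene `C[C:3](C)=[CH:2]C(F)(F)F`, where C3 carries two methyl groups and C2 carries one hydrogen and the trifluoromethyl group. The new bonds tie the methylene carbon C7 to C3, the carbon with the two methyl groups, and the oxygen O5 to C2, the carbon with the trifluoromethyl group. C7-S8 is a double bond on the left and drops to a single bond on the right. C3-C2 also drops to a single bond. On the right stands one neutral molecule, `C[C:3]1(C)[CH2:7][S:8][O:5][C@H:2]1C(F)(F)F`, a five-membered ring with S8 and O5 side by side. Its C2 is drawn as a stereocentre, with its hydrogen still in place.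

All energies are electronic energies in the gas phase; reaction energies are differences between the separate, relaxed molecules of the two sides; one set of geometries, optimised at B3LYP-D3(BJ)/def2-SVP, serves both levels. This step's reaction energy is -34.8 kcal/mol at B3LYP/def2-SVP and -43.3 kcal/mol at B3LYP-D3(BJ)/def2-SVP: a shift of -8.5 kcal/mol. In this class, with 512 steps counted, the median shift is -9.6 kcal/mol and eight of ten fall between -11.6 kcal/mol and -7.4 kcal/mol; among those counted, this step lies inside that span. Given a further step of the class, the class's rule gives that step's reaction energy at B3LYP-D3(BJ)/def2-SVP as the one at B3LYP/def2-SVP less 9.6 kcal/mol, usually to within 2.2 kcal/mol, as far as that span reaches from the median; it is the shift's spread that the margin measures: how near either level comes to the true value is another matter. Applied to this step, the rule turns -34.8 kcal/mol into -44.4 kcal/mol (less 9.6 kcal/mol); at B3LYP-D3(BJ)/def2-SVP the calculation gives -43.3 kcal/mol; the two values lie 1.1 kcal/mol apart, inside the margin.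

How often such an estimate holds was counted on some computed cases of the class; for further cases it may hold less often.

The def2-SVP basis is too small for the bonds of oxidised sulfur. B3LYP-D3(BJ)/def2-SVP puts this step's reaction energy too low: on the same geometries ωB97M-V/def2-TZVP gives -33.4 kcal/mol.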